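The forecaster thought of one thing on seeing `O=[N+]([O-])c1ccc([N:1]2[C:4](=O)[CH2:2][CH2:8]2)cc1>>O=[N+]([O-])c1ccc([N:1]=[C:4]=O)cc1.[CH2:2]=[CH2:8]`: a small ring that comes apart across its middle. As drawn, from left to right, this step is a [2+2] cycloreversion of a beta-lactam to an alkene and an isocyanate. The ring as drawn has four atoms. C4 carries the carbonyl oxygen, N1 carries the para-nitrophenyl group, and C2 and C8 are the two methylene carbons. The bonds C2-C4 and C8-N1 break. C2-C8 rises to a double bond in the alkene, and N1-C4 rises to a double bond in the isocyanate. The aryl ring and its nitro group stay untouched in the drawing and ride along on N1.

The forecaster pictured a ring that would have to be stretched and twisted to get over the top. The forecaster reasoned that orbital overlap in the distorted ring should be poor, and that this should push the barrier up. It also expected the opening of the small ring and the good leaving products to hold the barrier down. The forecaster argued that the para-nitrophenyl group should draw electron density away from N1. That should make the nitrogen lone pair less willing to push into C4, and that would speak against a strongly charge-separated, very uneven path. The forecaster expected C2-C4 to stretch further than C8-N1, because loosening C2-C4 should let the carbonyl carbon take on the straight shape of the isocyanate. It guessed a distance for each of the two breaking bonds. It expected a transition state midway between reactant and products.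

Now the computed structure, one bond at a time, beginning beside the carbonyl carbon. The calculation has C2-C4 measuring 1.54 Å at the reactant end of the path, and then C2-C4 measuring 1.90 Å at the transition state. The forecast of 2.15 Å for C2-C4 was 0.25 Å too long. The bond from the nitrogen to the methylene carbon is the one to check now. For this bond the optimised geometry has C8-N1 measuring 1.47 Å at the reactant end of the path, and then C8-N1 measuring 2.28 Å at the transition state. The forecast of 1.95 Å for C8-N1 was 0.33 Å too short. The motion that carries the ring apart comes with a single imaginary frequency of 631i cm-1. C2-C4 makes up 85% of the stretching of the two breaking bonds in the imaginary mode, and C8-N1 makes up 15% of the stretching of the two breaking bonds in the imaginary mode.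

A synthetic chemist wants the price of the step next. The level is ωB97M-V/def2-TZVP//B3LYP-D3(BJ)/def2-SVP in the gas phase and the energies are given in enthalpy, unless something else is named; a barrier is counted from the reactant at its lowest located minimum. For the full split into two molecules the calculation gives an 18.6 kcal/mol reaction energy in enthalpy between the separate, relaxed molecules of the two sides at ωB97M-V/def2-TZVP//B3LYP-D3(BJ)/def2-SVP in the gas phase. The climb comes out as a barrier in enthalpy above the reactant at its lowest located minimum at ωB97M-V/def2-TZVP//B3LYP-D3(BJ)/def2-SVP in the gas phase that comes to 57.3 kcal/mol. The blind forecast of 50.0 kcal/mol for the barrier in enthalpy above the reactant at its lowest located minimum at ωB97M-V/def2-TZVP//B3LYP-D3(BJ)/def2-SVP in the gas phase was 7.3 kcal/mol too low.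

What does the top of the path look like? Charges are IAO charges and bond orders are Wiberg bond orders in the IAO basis, at B3LYP-D3(BJ)/def2-SVP. On the nitrogen the computed charges give N1 with a charge of -0.16 e at the reactant end of the path, and then N1 with a charge of -0.40 e at the transition state. The carbonyl carbon has C4 with a charge of 0.43 e at the reactant end of the path, and then C4 with a charge of 0.48 e at the transition state. One methylene carbon has C2 with a charge of -0.30 e at the reactant end of the path, and then C2 with a charge of -0.34 e at the transition state. The other has C8 with a charge of -0.14 e at the reactant end of the path, and then C8 with a charge of -0.07 e at the transition state. Turning from atoms to bonds, the breaking pair stands at C2-C4 with a bond order of 0.45 and C8-N1 with a bond order of 0.19. The pair headed for double bonds shows C2-C8 with a bond order of 1.43 and N1-C4 with a bond order of 1.48. As for the sequence, along the path C2-C4 lags behind C8-N1, and along the path the bonds change in one stage. C2-C4 has covered 52% of the way to its product bond order at the transition state, while C8-N1 has covered 81% of the way to its product bond order. The two breaking bonds have made 66% of their change in bond order on average. The blind forecast that the transition state would be central does not hold: the transition state is late.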